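What could the forecaster see, and what was hidden? It saw two drawings, the list of changing bonds, the level and the medium. It saw no energy, no distance, no frequency. I start from the same place.

The reactant is `N/[C:2](=[N:4]\O)[O:7][CH:6]=O`. The product is `N[C:2]([N:4](O)[CH:6]=O)=[O:7]`. I read the drawings. A formyl group sits on O7. O7 is bonded to C2. C2 carries an amino group and a double bond to N4. N4 carries a hydroxyl group. In the product the formyl carbon C6 sits on N4. That fixes the bookkeeping. C6-N4 forms. C6-O7 breaks. C2-O7 rises to a double bond. C2-N4 drops to a single bond. The reacting atoms are C2, N4, C6 and O7, so the ring at the transition state has four atoms. The formyl group moves from oxygen to nitrogen across C2.

Now the forecaster's reasoning. The forecaster judged that N4 would be a fair nucleophile and that its hydroxyl group would weaken it somewhat. It reasoned that the formyl carbon should be an easy acyl carbon to attack. The forecaster argued that a four-atom ring could not give C6 a proper tetrahedral arrangement. It thought that the carbonyl would have to twist out of conjugation. From this the forecaster expected a barrier of the size it held to be typical of four-membered rearrangements. On the position the forecaster reasoned that the release of energy would pull the saddle toward the reactant side, but it thought that the ring would hold both partial bonds at similar stretched lengths. The forecaster concluded that the transition state would be central. It expected the new bond to nitrogen to be slightly longer than the bond to oxygen that is given up.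

I go to the geometry next. The calculation starts from C6-O7 measuring 1.37 Å at the reactant end of the path. At the saddle point the calculation gives lengths of 1.88 Å for C6-N4 and 1.74 Å for C6-O7 at the transition state. The path ends with C6-N4 measuring 1.40 Å at the product end of the path. The saddle point has a single imaginary frequency of 354i cm-1. As for the course of the path, the path has a single stage.

How far have the bonds changed at the top? A convention comes in here: bond orders are Wiberg bond orders in the IAO basis and charges are IAO charges, at B3LYP-D3(BJ)/def2-SVP. The calculation finds C6-N4 with a bond order of 0.44 at the transition state and C6-O7 with a bond order of 0.50. The two bonds to C2 appear as C2-O7 with a bond order of 1.26 and C2-N4 with a bond order of 1.36. On the progress, the two forming and breaking bonds have made 45% of their change in bond order on average.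

What do the charges do? For the oxygen the calculation gives O7 with a charge of -0.31 e at the reactant end of the path and O7 with a charge of -0.44 e at the transition state. For the nitrogen it gives N4 with a charge of -0.26 e at the reactant end of the path and N4 with a charge of -0.21 e at the transition state.

Now I need energies. For these, the level is ωB97M-V/def2-TZVP//B3LYP-D3(BJ)/def2-SVP in the gas phase and the energies are given in electronic energy, unless something else is named; a barrier is counted from the minimum at the reactant end of the path. The calculation gives a barrier of 24.0 kcal/mol in electronic energy above the minimum at the reactant end of the path at ωB97M-V/def2-TZVP//B3LYP-D3(BJ)/def2-SVP in the gas phase. For the whole step it gives a reaction energy of -10.1 kcal/mol in electronic energy between the minima at the two ends of the path at ωB97M-V/def2-TZVP//B3LYP-D3(BJ)/def2-SVP in the gas phase.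

I take the verdicts one by one. On the height: the blind forecast of 38.0 kcal/mol for the barrier in electronic energy above the minimum at the reactant end of the path at ωB97M-V/def2-TZVP//B3LYP-D3(BJ)/def2-SVP in the gas phase came out 14.0 kcal/mol too high. On the place of the saddle point: the blind forecast that the transition state would be central holds: the saddle point is central. On the new bond: the blind forecast of 1.75 Å for C6-N4 at the transition state came out 0.13 Å too short, which counts as a hit. On the bond that is given up: the forecast of 1.70 Å for C6-O7 came out 0.04 Å too short, which counts as a hit.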